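`C[C:6]1=[C:1](O)[C:14](=O)[C@@H:10](O)C1>>C[C@@:6]1([C:1](O)=[C:14]=O)C[C@@H:10]1O` and `C1N=[CH:13][O:2][CH2:4][C@@H:8]1[OH:9]>>C(/N=[CH:13]\[OH:9])[CH2:8][CH:4]=[O:2]` are the two cases discussed here, called the first reaction and the second reaction in the order of the drawings. They share no molecule and no atom label, and each is read from its own drawing. The drawings show which atoms are bonded to which, and the account below stays with that.

The first reaction starts from `C[C:6]1=[C:1](O)[C:14](=O)[C@@H:10](O)C1`, a ring of five carbon atoms. Going round the ring, C6 bears a methyl group and is joined by a double bond to C1, which bears a hydroxyl group. C1 is joined to the carbonyl carbon C14. C14 is joined to C10, a stereocentre with a hydroxyl group and one hydrogen, and an unlabelled methylene group links C10 back to C6. The molecule is a cyclopentenone with an enol hydroxyl group next to the ketone and an alcohol hydroxyl group on the other side of the carbonyl carbon. Two bonds are exchanged at C10. C10-C14 breaks, which opens the five-membered ring, and C10-C6 forms, which closes a ring of three carbon atoms out of C6, C10 and the methylene group. In the chain that remains outside the new ring the drawn bond pattern moves by one place: C1-C6 drops to a single bond, and C14-C1 rises to a double bond. Every hydrogen atom keeps the partner it had. The product `C[C@@:6]1([C:1](O)=[C:14]=O)C[C@@H:10]1O` is a cyclopropanol. C6 is now a quaternary stereocentre that bears the methyl group and C1 with its hydroxyl group, and C14 has become the central carbon of a ketene, doubly bonded to C1 on one side and to its oxygen on the other. A ketene and a three-membered ring are there at the end that were absent at the start; the ketone, the enol double bond and the five-membered ring are gone. The carbon atoms C6, C1, C14 and C10 make up the ring of four reacting atoms at the saddle point.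

All barriers here stand at ωB97M-V/def2-TZVP on geometries from B3LYP-D3(BJ)/def2-SVP in the gas phase; each barrier is counted from the minimum at the reactant end of the path. A frequency calculation at B3LYP-D3(BJ)/def2-SVP gives the zero-point and thermal terms; the temperature is 298.15 K. The first reaction's barrier in kcal/mol: electronic energy 90.0; with zero-point energy 86.9; enthalpy 87.1; free energy (harmonic, 1 atm) 87.0; free energy (low modes after Grimme, 1 M) 86.9.

The second reaction starts from `C1N=[CH:13][O:2][CH2:4][C@@H:8]1[OH:9]`, a six-membered ring that holds two heteroatoms. Its ring members are an unlabelled methylene group, a nitrogen atom, C13, O2, C4 and C8. The nitrogen atom is doubly bonded to C13, which bears one hydrogen and is singly bonded to the ring oxygen O2. O2 is joined to C4, a methylene carbon one of whose hydrogen atoms is H4. C4 is joined to C8, the stereocentre that bears the hydroxyl oxygen O9. Three bonds break here: O2-C13 breaks and opens the ring, O9-C8 breaks and detaches the hydroxyl group from its carbon, and C4-H4 breaks. Two bonds form: O9-C13 forms, which puts the hydroxyl oxygen on the carbon that O2 has left, and C8-H4 forms, which puts the hydrogen from C4 on the neighbouring carbon. C4-O2 rises to a double bond. The product `C(/N=[CH:13]\[OH:9])[CH2:8][CH:4]=[O:2]` is an open chain. At one end stands an aldehyde made of C4 and O2; then come C8, now a methylene carbon that holds the former H4, and the unlabelled methylene group; at the other end the nitrogen atom is still doubly bonded to C13, which now bears the hydroxyl group of O9. The atoms C13, O2, C4, H4, C8 and O9 make up the ring of six reacting atoms at the saddle point.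

The barrier of the second reaction, kind by kind, in kcal/mol: 94.7 (electronic energy), 90.1 (with zero-point energy), 90.1 (enthalpy), 90.0 (free energy, harmonic, 1 atm), 90.1 (free energy, low modes after Grimme, 1 M). A move of the standard state from 1 atm to 1 M changes neither free-energy barrier: one species goes in and one saddle point comes out in each reaction. The low modes' treatment after Grimme moves the first reaction's barrier by about -0.1 and the second's by about 0.0 kcal/mol in the last step, apart from the standard state.

Side by side, the drawings show two ring compounds, each with a hydroxyl group on a ring stereocentre, and each opens its ring by breaking a bond at a carbon that is doubly bonded to a heteroatom. The differences are many. One ring is all carbon and contracts to a cyclopropane with a ketene side chain, and its hydroxyl groups stay where they were. The other ring holds nitrogen and oxygen and ends open, its hydroxyl group moves from one carbon to another, and a hydrogen moves between neighbouring carbons. Read off the drawings, one or more of the bonds that form or break in the second reaction end at a hydrogen atom, in the first reaction none does; both start from one molecule and end as one. For the ring contraction and the ring opening set against each other, in electronic energy the second reaction's barrier is the higher by 4.7 kcal/mol, in free energy (low modes after Grimme, 1 M) by 3.2 kcal/mol: the gap has shrunk by 1.5 kcal/mol. Computed for the same pair, zero-point energy shifts the second reaction's barrier by -4.6 and the first reaction's by -3.1 kcal/mol; 1.5 kcal/mol lies between the two steps, and the lower one is the second reaction's. The bonds to hydrogen can be counted off each starting structure: the first reaction has eight modes above 2,500 cm-1 in the reactant and eight at the saddle point; the second has seven and six; in both the first count equals the number of bonds to hydrogen atoms. Of the bonds to hydrogen in the ring opening, C4-H4 breaks and C8-H4 forms; the modes above 2,500 cm-1 move the first reaction's barrier by 0.0 and the second's by -4.9 kcal/mol: the second reaction's part is the lower by 4.9 kcal/mol; all other modes together move the first's by -3.1 and the second's by +0.3 kcal/mol. As in 79 of 100 pairs of this kind, the reaction with a hydrogen among the atoms whose bonds form or break has the lower zero-point step. The modes above 2,500 cm-1 are the stretches of the bonds to hydrogen; in the second reaction the hydrogen whose bond breaks has no such stretch at the saddle point, and that stretch's zero-point energy comes off the barrier. Each case can be placed among computed reactions of its own kind: among the 2,894 reactions from one molecule with no hydrogen among the atoms whose bonds form or break, whose changing bonds close a ring of four, the zero-point step has a median of -1.9 and its first and last tenth at -3.3 and -0.8 kcal/mol: the first reaction's, -3.1 kcal/mol, lies between these two tenths. Likewise for the ring opening with its moving hydrogen, the second reaction's zero-point step, -4.6 kcal/mol, lies between the first and the last tenth of the 830 reactions from one molecule, where a hydrogen goes from carbon to carbon: median -3.7, first and last tenth -5.2 and -2.7 kcal/mol.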